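`C[CH:1]=[C:3]=[CH:4][O:5]O`

Two bonds carry the step: C1-O5 forms and C4-O5 breaks. In the reactant `C[CH:1]=[C:3]=[CH:4][O:5]O` the hydroperoxy oxygen O5 is attached to C4, one terminus of a cumulated pair of double bonds that runs through C3 to C1, and C1 bears a methyl group. In the product `C[CH:1]([C:3]#[CH:4])[O:5]O` the same oxygen is attached to C1, which is now a saturated carbon holding the methyl group, the hydroperoxy group and an ethynyl unit made of C3 and C4. Within the carbon chain, C1-C3 drops to a single bond and C4-C3 rises to a triple bond. The oxygen-oxygen bond and the methyl group are drawn the same on both sides. The whole change is thus a shift of O5 from one end of the three-carbon unit to the other. At the saddle point the reacting atoms C1, C3, C4 and O5 form a ring of four atoms.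

How high is the barrier of such a shift, what separates the two minima in energy, and how does each value depend on the level at which the energy is evaluated? A convention comes before any energy: what follows is electronic energy at B3LYP-D3(BJ)/def2-SVP in the gas phase wherever nothing else is named, with each barrier counted from the minimum at the reactant end of the path. The saddle point and the minima on both sides were optimised at B3LYP-D3(BJ)/def2-SVP, and every other level enters as a single point on those structures. For the geometry's own level the calculation finds a barrier in electronic energy above the minimum at the reactant end of the path at B3LYP-D3(BJ)/def2-SVP in the gas phase that comes to 62.3 kcal/mol. The accompanying quantity between the two minima is a reaction energy in electronic energy between the minima at the two ends of the path at B3LYP-D3(BJ)/def2-SVP in the gas phase that comes to 5.1 kcal/mol.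

The next level keeps the basis set and leaves out the dispersion term. The single points yield a barrier in electronic energy above the minimum at the reactant end of the path at B3LYP/def2-SVP//B3LYP-D3(BJ)/def2-SVP in the gas phase that comes to 63.4 kcal/mol. Set against the geometry's own level, in electronic energy in the gas phase, the change from B3LYP-D3(BJ)/def2-SVP to B3LYP/def2-SVP//B3LYP-D3(BJ)/def2-SVP raises the barrier, counted from the minimum at the reactant end of the path, by 1.1 kcal/mol. The two minima are then separated by a reaction energy in electronic energy between the minima at the two ends of the path at B3LYP/def2-SVP//B3LYP-D3(BJ)/def2-SVP in the gas phase that comes to 5.8 kcal/mol.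

The remaining level differs in both functional and basis set. Here the computed values are a barrier in electronic energy above the minimum at the reactant end of the path at M06-2X/def2-TZVP//B3LYP-D3(BJ)/def2-SVP in the gas phase that comes to 68.4 kcal/mol and a reaction energy in electronic energy between the minima at the two ends of the path at M06-2X/def2-TZVP//B3LYP-D3(BJ)/def2-SVP in the gas phase that comes to 0.2 kcal/mol. As for the shift, in electronic energy in the gas phase, the change from B3LYP-D3(BJ)/def2-SVP to M06-2X/def2-TZVP//B3LYP-D3(BJ)/def2-SVP raises the barrier, counted from the minimum at the reactant end of the path, by 6.0 kcal/mol.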